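`CC(=O)[CH2:9][C@H:4](c1ccccc1)[O:5][C:2](C)=[O:6]`

What happens, bond by bond, when this ester loses its acid, and how high is the barrier?

That can be worked out from the drawing outward, so let us begin there. C4 carries the phenyl ring and the ester oxygen O5. O5 is bonded to C2, and C2 also bears the carbonyl oxygen O6. C9 is bonded to C4 and carries the hydrogen H9 and an acetyl group, which is a ketone carbonyl. Written out, the reaction is `CC(=O)[CH2:9][C@H:4](c1ccccc1)[O:5][C:2](C)=[O:6]>>CC(=O)/[CH:9]=[CH:4]/c1ccccc1.C[C:2](=[O:5])[OH:6]`. As drawn, from left to right, this step is an ester pyrolysis (syn elimination of an acid from a carboxylic or carbonic ester). Three bonds are drawn as changing: H9-O6 forms, H9-C9 breaks and C4-O5 breaks. At the transition state the reacting atoms form a ring of six atoms.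

Before any number, consider what a forecaster reasoned from these structures alone. The forecaster reasoned that the ring of six atoms would carry the electron shift in a single pass, with no intermediate. The forecaster reasoned that the phenyl ring on C4 would stabilize positive character there as C4-O5 stretched, so that this bond would run ahead of the hydrogen transfer. The forecaster expected a central transition state, since the hydrogen would still have to travel when C4-O5 was already long. The forecaster thought that conjugation of the forming double bond with the phenyl ring and the ketone would keep the barrier lower than for a plain alkyl ester.

Now let us walk along the path with the calculation. The level is B3LYP-D3(BJ)/def2-SVP in the gas phase and the energies are given in electronic energy, unless something else is named; a barrier is counted from the minimum at the reactant end of the path. The bond orders are of Wiberg's kind, in the IAO basis and the charges are IAO charges.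

Take the atoms H9 and O6, along with the bonds H9-C9 and C4-O5: 2% into the stretch of the path in which the bonds change, the electronic energy at B3LYP-D3(BJ)/def2-SVP in the gas phase stands at 10.4 kcal/mol above the minimum at the reactant end of the path; H9-O6 is 1.86 Å long (bond order 0.04), H9-C9 is 1.10 Å long (0.87), C4-O5 is 1.53 Å long (0.85).

Where does the transition state lie? The transition state lies at 44% of the stretch of the path in which the bonds change. The blind forecast that the transition state would be central holds: the three forming and breaking bonds have made 52% of their change in bond order at the transition state, on average: by that measure (under 40% early, over 60% late) it is central; where it lies on the way, in per cent of the stretch, is another measure.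

How high does the energy stand there? The calculation gives a barrier in electronic energy above the minimum at the reactant end of the path at ωB97M-V/def2-TZVP//B3LYP-D3(BJ)/def2-SVP in the gas phase that comes to 38.2 kcal/mol. The path itself has a barrier in electronic energy above the minimum at the reactant end of the path at B3LYP-D3(BJ)/def2-SVP in the gas phase that comes to 33.1 kcal/mol. The blind forecast of 37.0 kcal/mol for the barrier in electronic energy above the minimum at the reactant end of the path at B3LYP-D3(BJ)/def2-SVP in the gas phase was 3.9 kcal/mol too high.

Turn now to the same three bonds once more, on the far side of the transition state: 73% into the stretch of the path in which the bonds change, the electronic energy at B3LYP-D3(BJ)/def2-SVP in the gas phase stands at 18.6 kcal/mol above the minimum at the reactant end of the path; H9-O6 is 0.99 Å long (bond order 0.75), H9-C9 is 1.81 Å long (0.08), C4-O5 is 2.18 Å long (0.10).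

The point at 73% of that stretch is not the path's end: its energy stands 16.7 kcal/mol above the minimum at the product end of the path. The step has a reaction energy of 1.9 kcal/mol in electronic energy between the minima at the two ends of the path at B3LYP-D3(BJ)/def2-SVP in the gas phase.

How do the three bonds run along the path as a whole, in one stage or in more? The blind forecast that the path would run in one stage holds: along the path the bonds change in one stage.

And do C4-O5 and H9-O6 change one after the other? The forecast that C4-O5 would change before H9-O6 along the path stays open: the calculation does not settle it.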